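`COC(=O)[C:7]1=[CH:2][C@@H:3]2[C@@](C)(F)C[C@H:6]1[O:9][C:8]2=O`

Start with what sits on the reacting atoms. C7 carries the methyl ester group and is double-bonded to C2. C3 is joined to C2, to the carbonyl carbon C8 and to the ring carbon that bears a methyl group and a fluorine. C6 is joined to C7, to a methylene and to the ring oxygen O9, which links it to C8.

The step as drawn is `COC(=O)[C:7]1=[CH:2][C@@H:3]2[C@@](C)(F)C[C@H:6]1[O:9][C:8]2=O>>COC(=O)[C:7]1=[CH:6]C[C@](C)(F)[CH:3]=[CH:2]1.O=[C:8]=[O:9]`.

The step drawn here, read from left to right, is a retro-Diels-Alder loss of carbon dioxide from the bicyclic adduct of a 2-pyrone and an alkene.

Two bonds break, C3-C8 and C6-O9, and C8 leaves with O9 and its carbonyl oxygen as carbon dioxide. In the six-membered ring, C7-C6 and C3-C2 rise to double bonds, and C2-C7 drops to a single bond; in the departing carbon dioxide, C8-O9 rises to a double bond.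

The forecaster reasoned that both bonds would go in one pericyclic event, so the path should have a single transition state and no intermediate. The forecaster judged C6-O9 to be the weaker of the two. It reasoned that breaking this bond would leave a carboxylate-like charge on oxygen, while breaking C3-C8 would leave a less stabilized acyl-type fragment. The forecaster reasoned that C6 would develop allylic character as part of the conjugated array that forms. C6-O9 was therefore expected to lengthen first, with C3-C8 following. The forecaster reasoned that two sigma bonds would have to stretch before the gain in conjugation and the stability of carbon dioxide could pay back. It pictured the transition state at intermediate bond extensions, and it concluded that the transition state should be central.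

Now to the path. Energies are given in electronic energy at B3LYP-D3(BJ)/def2-SVP in the gas phase, unless something else is named, and a barrier is counted from the minimum at the reactant end of the path. The bond orders are of Wiberg's kind, in the IAO basis.

Watch C3-C8 and C6-O9 on the climb: 27% into the stretch of the path in which the bonds change, the electronic energy at B3LYP-D3(BJ)/def2-SVP in the gas phase stands at 23.5 kcal/mol above the minimum at the reactant end of the path; C3-C8 is 1.64 Å long (bond order 0.80), C6-O9 is 1.89 Å long (0.62).

Where does the transition state lie? The transition state comes at 50% of the stretch of the path in which the bonds change. The blind forecast that the transition state would be central holds: judged by how far the bond changes have come at the transition state, 55% on average (under 40% early, over 60% late), the transition state is central; the per cent of the stretch says where it lies on the way, which is another measure.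

How high is the top of the path? The calculation gives a barrier in electronic energy above the minimum at the reactant end of the path at ωB97M-V/def2-TZVP//B3LYP-D3(BJ)/def2-SVP in the gas phase that comes to 37.5 kcal/mol. The path itself shows a barrier in electronic energy above the minimum at the reactant end of the path at B3LYP-D3(BJ)/def2-SVP in the gas phase that comes to 31.2 kcal/mol. The blind forecast of 33.0 kcal/mol for the barrier in electronic energy above the minimum at the reactant end of the path at B3LYP-D3(BJ)/def2-SVP in the gas phase came out 1.8 kcal/mol too high, which counts as a hit.

Do C3-C8 and C6-O9 change together or one after the other? C6-O9 is half changed at 40% of the stretch of the path in which the bonds change, and C3-C8 is half changed at 55% of that stretch. C6-O9 is further along than C3-C8 at the transition state. On the sequence, the blind forecast that C6-O9 would change before C3-C8 along the path has the numbers leaning its way: they put C6-O9 ahead, though not by enough on every measure for a firm call. As for the shape of the profile, the forecast that the path would run in one stage holds: the path runs in one stage.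

Look at C3-C8 and C6-O9 once more: 99% into the stretch of the path in which the bonds change, the electronic energy at B3LYP-D3(BJ)/def2-SVP in the gas phase stands at 9.9 kcal/mol above the minimum at the reactant end of the path; C3-C8 is 2.39 Å long (bond order 0.07), C6-O9 is 2.43 Å long (0.03).

At 99% of that stretch the path is not yet at its end: the energy there lies 19.2 kcal/mol above the minimum at the product end of the path. The step has a -9.3 kcal/mol reaction energy in electronic energy between the minima at the two ends of the path at B3LYP-D3(BJ)/def2-SVP in the gas phase.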